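Exam question: how does the step `CCC[C:7]#[N+:1][S-:2].c1coc([CH:5]=[CH2:8])c1>>CCC[C:7]1=[N:1][S:2][C@@H:5](c2ccco2)[CH2:8]1` run, how high is its barrier, and what does its transition state look like?

The forecaster could see the structures, the bonds that change, the level and the medium, and it could see no number of the calculation. The step drawn here, read from left to right, is a 1,3-dipolar cycloaddition of a nitrile sulfide to an alkene. Partner A is `CCC[C:7]#[N+:1][S-:2]`, which bears N1, S2 and C7, and partner B is `[CH2:8]=[CH:5]c1ccco1`, which bears C5 and C8. In partner A a propyl chain stands on C7, C7 is triple-bonded to N1, and N1 carries S2. In partner B the vinyl group is joined to the furan ring through C5, and C8 is its terminal methylene. C7-C8 forms and S2-C5 forms. C7-N1 drops to a double bond and C8-C5 drops to a single bond. The product holds a new five-membered ring. The furan ring ends up on C5, next to S2.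

The forecaster reasoned that C8 would be the more nucleophilic alkene carbon and that it would reach for the electrophilic C7. It thought that the furyl group would stabilize charge building up at C5. The forecaster expected C7-C8 to be fairly advanced at the transition state. S2-C5 should still be quite long there, since that bond would be longer in the product anyway. The forecaster judged nitrile sulfides to be high-energy dipoles with a small frontier-orbital gap toward alkenes. It reasoned that conjugation would activate the alkene, so the barrier above the complex should be modest. The forecaster expected a strongly exothermic step, since a weak dipole would turn into a ring with two new sigma bonds. The transition state should therefore lie early, with both forming bonds still long.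

Now to the calculation, starting with the bond between the two carbon termini. The optimised structure has C7-C8 at 2.17 Å at the transition state, and the path closes with C7-C8 at 1.52 Å at the product end of the path. The blind forecast of 2.20 Å for C7-C8 at the transition state came out 0.03 Å too long, which counts as a hit. The sulfur end of the new ring comes next. The same structure has S2-C5 at 2.95 Å, and the path closes with S2-C5 at 1.89 Å at the product end of the path. The blind forecast of 2.55 Å for S2-C5 at the transition state came out 0.40 Å too short.

How far have the bonds come at this point? Bond orders are Wiberg bond orders in the IAO basis and charges are IAO charges, at B3LYP-D3(BJ)/def2-SVP. The computed structure carries a C7-C8 bond order of 0.31 at the transition state and an S2-C5 bond order of 0.19. The two drawn multiple bonds show a C7-N1 bond order of 2.18 and a C8-C5 bond order of 1.57. C7-C8 has covered 31% of the way to its product bond order, and S2-C5 has covered 20% of the way to its product bond order. On average the two forming bonds stand at 26% of their change in bond order. The blind forecast that the transition state would be early holds: this is an early transition state. On the course of the path, along the path the bonds change in one stage, and along the path S2-C5 lags behind C7-C8.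

What remains is the energy of the step. For the energies, what follows is electronic energy at ωB97M-V/def2-TZVP on geometries from B3LYP-D3(BJ)/def2-SVP in the gas phase wherever nothing else is named, with each barrier counted from the complex of the two partners. Partner A has the HOMO of partner A at -5.7 eV at B3LYP-D3(BJ)/def2-SVP and the LUMO of partner A at -0.2 eV at B3LYP-D3(BJ)/def2-SVP. Partner B has the HOMO of partner B at -5.9 eV at B3LYP-D3(BJ)/def2-SVP and the LUMO of partner B at -0.9 eV at B3LYP-D3(BJ)/def2-SVP. The gap from the HOMO of partner A to the LUMO of partner B at B3LYP-D3(BJ)/def2-SVP, 4.7 eV, is smaller than the gap from the HOMO of partner B to the LUMO of partner A at B3LYP-D3(BJ)/def2-SVP, 5.6 eV. Reaching the transition state costs each partner distortion. The electronic distortion energy of partner B at B3LYP-D3(BJ)/def2-SVP in the gas phase, 4.0 kcal/mol, is smaller than that of partner A, 13.1 kcal/mol. The 13.1 kcal/mol of electronic energy to distort partner A, the 4.0 kcal/mol of electronic energy to distort partner B and the electronic interaction energy of -15.1 kcal/mol between them add up to the barrier of 2.0 kcal/mol in electronic energy above the separated molecules at B3LYP-D3(BJ)/def2-SVP in the gas phase. Over the whole step the calculation arrives at a reaction energy of -38.1 kcal/mol in electronic energy between the minima at the two ends of the path at ωB97M-V/def2-TZVP//B3LYP-D3(BJ)/def2-SVP in the gas phase. The climb itself comes out as a barrier of 17.3 kcal/mol in electronic energy above the complex of the two partners at ωB97M-V/def2-TZVP//B3LYP-D3(BJ)/def2-SVP in the gas phase. The blind forecast of 12.0 kcal/mol for the barrier in electronic energy above the complex of the two partners at ωB97M-V/def2-TZVP//B3LYP-D3(BJ)/def2-SVP in the gas phase came out 5.3 kcal/mol too low.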